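`C[N:9](O)[CH2:8][C:6](N)(O)[OH:7]`

The reactant is a chain built on two adjacent carbons, and both of them carry heteroatoms. C8 is a methylene carbon, bonded to C6 and to N9. Besides C8, N9 bears a methyl group and a hydroxyl group, so it has no hydrogen of its own. C6 has no hydrogen either: besides C8 it bears an amino group and two hydroxyl groups, and the oxygen of one of these is O7. The reaction as drawn is `C[N:9](O)[CH2:8][C:6](N)(O)[OH:7]>>C[N:9](O)[C:6](N)(O)[CH2:8][OH:7]`. Reading the labels across the arrow, N9 moves to C6 and O7 moves to C8, while the two carbons stay bonded to each other. Two bonds break, C6-O7 and C8-N9, and two bonds form, C6-N9 and C8-O7. No atom leaves the molecule, and every hydrogen stays on its atom. C8 is again a methylene carbon in the product, now bearing the hydroxyl group of O7. At the transition state the reacting atoms C6, C8, N9 and O7 form a ring of four atoms.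

The forecaster reasoned that the exchange would have no low-energy route, because both groups would have to be bonded to two carbons at once. It concluded that the barrier would be that of an unassisted skeletal rearrangement. The amino and hydroxyl groups on C6 should assist the loss of O7 by lone-pair donation, so the forecaster expected C6-O7 to loosen first. The forecaster assumed that the hydroxyl group on N9 would leave its nucleophilicity unimpeded. N9 should then bridge toward C6, and the new C6-N9 bond would develop while C8-N9 would still be largely intact. The forecaster expected C6-N9 to change before C8-N9. Only then should O7 swing over to C8, so that the path would run in two stages. The forecaster pictured a single saddle between these stages, with no intermediate. It judged the reaction close to thermoneutral, and it reasoned that the transition state should sit near the middle of the path.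

Now to the path itself. What follows is electronic energy at B3LYP-D3(BJ)/def2-SVP in the gas phase wherever nothing else is named, with each barrier counted from the minimum at the reactant end of the path. Bond orders are Wiberg bond orders in the IAO basis.

Where do the four reacting atoms stand on the reactant side of the stretch? At 1% of the stretch of the path in which the bonds change the electronic energy at B3LYP-D3(BJ)/def2-SVP in the gas phase is 23.8 kcal/mol above the minimum at the reactant end of the path, with C6-N9 at 2.53 Å (bond order 0.03), C8-O7 at 2.35 Å (0.02), C6-O7 at 1.69 Å (0.76), C8-N9 at 1.45 Å (1.00).

What height does the saddle point reach? The climb comes out as a barrier of 91.2 kcal/mol in electronic energy above the minimum at the reactant end of the path at B3LYP-D3(BJ)/def2-SVP in the gas phase. Beside it stands a barrier of 94.9 kcal/mol in electronic energy above the minimum at the reactant end of the path at ωB97M-V/def2-TZVP//B3LYP-D3(BJ)/def2-SVP in the gas phase. The blind forecast of 55.0 kcal/mol for the barrier in electronic energy above the minimum at the reactant end of the path at B3LYP-D3(BJ)/def2-SVP in the gas phase was 36.2 kcal/mol too low.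

Where on the path does the transition state lie? The transition state lies at 46% of the stretch of the path in which the bonds change. As for its position, the blind forecast that the transition state would be central holds: judged by how far the bond changes have come, the transition state is central.

How do the two old bonds and the two new bonds stand at this point? At 46% of the stretch of the path in which the bonds change the electronic energy at B3LYP-D3(BJ)/def2-SVP in the gas phase is 91.2 kcal/mol above the minimum at the reactant end of the path, with C6-N9 at 2.38 Å (bond order 0.18), C8-O7 at 1.89 Å (0.42), C6-O7 at 2.19 Å (0.16), C8-N9 at 2.01 Å (0.38). Each old bond can now be set beside each new one. At the transition state, C6-N9 is less advanced than C6-O7, and at the transition state, C8-N9 is further along than C6-N9. C6-O7 is further along than C8-O7 at the transition state, and at the transition state, C8-O7 is less advanced than C8-N9.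

The same comparison can be run along the whole stretch. Where does each of the four bonds pass the middle of its change? C6-O7 reaches half of its change at 26% of the stretch of the path in which the bonds change, and C8-N9 reaches half of its change at 41% of that stretch. C8-O7 reaches half of its change at 49% of that stretch, and C6-N9 reaches half of its change at 70% of that stretch. Along the path C6-N9 lags behind C6-O7, and along the path C8-O7 lags behind C6-O7. Regarding the two bonds at N9, the blind forecast that C6-N9 would change before C8-N9 along the path does not hold: along the path C8-N9 changes before C6-N9. The forecast that the path would run in two stages does not hold: along the path the bonds change in one stage.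

Which bonds does the molecule carry on the far side of the stretch? At 97% of the stretch of the path in which the bonds change the electronic energy at B3LYP-D3(BJ)/def2-SVP in the gas phase is 27.3 kcal/mol above the minimum at the reactant end of the path, with C6-N9 at 1.71 Å (bond order 0.79), C8-O7 at 1.40 Å (0.98), C6-O7 at 2.46 Å (0.04), C8-N9 at 2.36 Å (0.02). The point at 97% of that stretch is not the path's end: its energy stands 23.2 kcal/mol above the minimum at the product end of the path. The calculation gives a reaction energy of 4.1 kcal/mol in electronic energy between the minima at the two ends of the path at B3LYP-D3(BJ)/def2-SVP in the gas phase.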